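In the imine `COC(=O)C[N:9]=[C:1](C)C`, C1 carries two methyl groups and is joined to N9 by a double bond, while N9 carries a methylene group attached to the ester group. In the alcohol `[CH3:5][OH:8]`, C5 bears H5 and O8 bears H8. The reaction as drawn is `[CH3:5][OH:8].COC(=O)C[N:9]=[C:1](C)C>>[CH2:5]=[O:8].COC(=O)C[NH:9][CH:1](C)C`. The step drawn here, read from left to right, is an uncatalysed transfer of two hydrogens from an alcohol to an imine. H5 passes from C5 to C1 and H8 passes from O8 to N9: H5-C1 and H8-N9 form, and H5-C5 and O8-H8 break. C5-O8 rises to a double bond and C1-N9 drops to a single bond.

The forecaster thought that the two methyl groups on C1 should make that carbon less electrophilic. The forecaster reasoned that the ester-bearing methylene should make N9 a slightly weaker proton acceptor. The forecaster judged the alcohol to be a poor hydride donor. The forecaster inferred the height of the barrier from these points. A path in one stage was expected, because separated charges would be too costly with no acid or metal to stabilise them. The forecaster reasoned that H8 should already sit near N9 in the complex and that its transfer should therefore run ahead. The transfer of H5 from C5 to C1 was expected to lag, because it would need the heavy atoms to approach. The forecaster judged the transition state to be central overall.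

Unless something else is named, an energy here is an electronic energy at B3LYP-D3(BJ)/def2-SVP in the gas phase, and a barrier is counted from the complex of the two partners. Bond orders are Wiberg bond orders in the IAO basis and charges are IAO charges. H5 and H8 are the atoms to watch: 1% into the stretch of the path in which the bonds change, the electronic energy at B3LYP-D3(BJ)/def2-SVP in the gas phase stands at 10.3 kcal/mol above the complex of the two partners; H5-C1 is 2.00 Å long (bond order 0.03), H8-N9 is 1.61 Å long (0.16), H5-C5 is 1.10 Å long (0.92), O8-H8 is 0.99 Å long (0.71).

Where does the transition state lie? The transition state lies at 39% of the stretch of the path in which the bonds change. How high does the path climb? The calculation gives a barrier in electronic energy above the complex of the two partners at ωB97M-V/def2-TZVP//B3LYP-D3(BJ)/def2-SVP in the gas phase that comes to 38.2 kcal/mol. The path's own profile shows a barrier in electronic energy above the complex of the two partners at B3LYP-D3(BJ)/def2-SVP in the gas phase that comes to 30.7 kcal/mol. The blind forecast of 40.0 kcal/mol for the barrier in electronic energy above the complex of the two partners at B3LYP-D3(BJ)/def2-SVP in the gas phase was 9.3 kcal/mol too high.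

Do the bonds change together or one after the other? The blind forecast that H8-N9 would change before H5-C5 along the path holds: along the path H5-C5 lags behind H8-N9. Along the path O8-H8 changes before H5-C5. On the position of the saddle point, the blind forecast that the transition state would be central holds: the four forming and breaking bonds have made 52% of their change in bond order at the transition state, on average: by that measure (under 40% early, over 60% late) it is central; where it lies on the way, in per cent of the stretch, is another measure. The blind forecast that the path would run in one stage holds: along the path the bonds change in one stage.

H5-C5 and O8-H8 are the bonds to look at further on: 72% into the stretch of the path in which the bonds change, the electronic energy at B3LYP-D3(BJ)/def2-SVP in the gas phase stands at 16.2 kcal/mol above the complex of the two partners; H5-C1 is 1.13 Å long (bond order 0.79), H8-N9 is 1.02 Å long (0.86), H5-C5 is 1.70 Å long (0.12), O8-H8 is 1.86 Å long (0.05). At 72% of that stretch the path is not yet at its end: the energy there lies 9.6 kcal/mol above the minimum at the product end of the path. The step has a reaction energy of 6.6 kcal/mol in electronic energy between the minima at the two ends of the path at B3LYP-D3(BJ)/def2-SVP in the gas phase.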